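`COC(OC)[C-:1]([CH:9]=[CH2:4])[N+:7](C)=[CH2:2]`

What does the group on C1 do to the barrier of this ring closure when a dimethoxymethyl group takes the place of a trimethylsilyl group?

The dimethoxymethyl member reacts as `COC(OC)[C-:1]([CH:9]=[CH2:4])[N+:7](C)=[CH2:2]>>COC(OC)[C:1]1=[CH:9][CH2:4][CH2:2][N:7]1C`, and the trimethylsilyl member as `C[Si](C)(C)[C-:1]([CH:9]=[CH2:4])[N+:7](C)=[CH2:2]>>C[Si](C)(C)[C:1]1=[CH:9][CH2:4][CH2:2][N:7]1C`. Each product holds a five-membered ring. In the drawn reactant, C1 carries the formal negative charge and N7 the formal positive charge. N7 bears a methyl group and is doubly bonded to the methylene carbon C2. C1 bears the vinyl arm, C9 and then the terminal carbon C4. In the ring closure C2-C4 forms, N7-C2 drops to a single bond, C9-C4 drops to a single bond and C1-C9 rises to a double bond.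

The varied group sits directly on C1, an atom of C1-C9. It joins C1 through carbon in one member and through silicon in the other. C1 lies one atom away from each end of the new bond: N7 stands between C1 and C2, and C9 stands between C1 and C4. Everything else in the two reactants is identical.

Two things are open. How high is the barrier in each member, and what does the transition state look like in each?

For the energies, barriers are counted from the reactant at its lowest located minimum; unless something else is named they are given in electronic energy, in the gas phase, at ωB97M-V/def2-TZVP//B3LYP-D3(BJ)/def2-SVP. Between the two groups, from the trimethylsilyl member to the dimethoxymethyl member the barrier in electronic energy above the reactant at its lowest located minimum at ωB97M-V/def2-TZVP//B3LYP-D3(BJ)/def2-SVP in the gas phase goes up by 1.3 kcal/mol, from 8.5 kcal/mol to 9.8 kcal/mol.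

Now the transition states, beginning with the bond that closes the ring. How far has C2-C4 come in each member, and what charge sits at its two ends? Here the bond orders are of Wiberg's kind, in the IAO basis and the charges are IAO charges, at B3LYP-D3(BJ)/def2-SVP. At the saddle points, the two members are about the same in the share of its change in bond order that C2-C4 has made, the charge on C2 and the charge on C4, all at the transition state.

Where on the path does the saddle point lie? In the calculation, the transition state is early in both members.

Where does the step end? For the two products, the reaction energy in electronic energy between the separate, relaxed molecules of the two sides at ωB97M-V/def2-TZVP//B3LYP-D3(BJ)/def2-SVP in the gas phase for the trimethylsilyl member, -47.3 kcal/mol, and that for the dimethoxymethyl member, -46.3 kcal/mol, are about the same.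

And what does the level that supplied the geometries give for the barriers? There, the barrier in electronic energy above the reactant at its lowest located minimum at B3LYP-D3(BJ)/def2-SVP in the gas phase for the dimethoxymethyl member, 11.4 kcal/mol, is higher than that for the trimethylsilyl member, 9.2 kcal/mol.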